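Which atoms of these two molecules join, and what sits on them?

Start with the groups as drawn on the left side. The ring `CO[c:3]1c(=O)o[cH:1][cH:4][cH:9]1` carries a methoxy group on C3, and the ring's carbonyl carbon is bonded to C3. At the other reacting atom, C1 bears one hydrogen and is bonded to the ring oxygen. The alkyne `CO[C:7]#[CH:5]` carries a methoxy group on C7 and one hydrogen on C5. The right side is one molecule, `CO[C@:3]12C(=O)O[C@H:1]([CH:4]=[CH:9]1)[CH:5]=[C:7]2OC`.

As drawn, from left to right, this step is a Diels-Alder reaction of a 2-pyrone with an alkyne.

Two bonds form. C3-C7 joins the two carbons that carry methoxy groups, and C1-C5 joins the two carbons that carry hydrogen. No pair of atoms bonded on the left is left unbonded on the right; the other changes lie in the multiple bonds. In the ring, C3-C9 drops to a single bond, C4-C1 drops to a single bond, and C9-C4 rises to a double bond. C7-C5, a triple bond on the left, is a double bond on the right. Three bridges of two atoms each now link C3 and C1: the ester's carbon and oxygen, C9 and C4, and C5 and C7. The product is drawn with a defined configuration at C3 and at C1, and no atom on either side has a formal charge.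

A single level serves throughout, B3LYP-D3(BJ)/def2-SVP in the gas phase, for geometries and harmonic frequencies too; in this class two molecules become one; for both reaction energies the reactant side's energy is taken off the product side's: a difference between the separate, relaxed molecules of the two sides. For this step the calculation gives a reaction energy of -43.2 kcal/mol in electronic energy and of -39.3 kcal/mol with zero-point energy: its correction is +3.9 kcal/mol. Zero-point energy is what vibrations hold even at absolute zero; where two molecules join, part of their translation and rotation turns into new vibrations, which add to the product side's zero-point energy. Class aside, over 22,029 computed steps in which two molecules become one, none larger than 28 non-hydrogen atoms, the corrections have their median at +4.5 kcal/mol; +3.4 kcal/mol to +5.6 kcal/mol holds four in five; for a step whose class is not counted, that gives: electronic reaction energy plus 4.5 kcal/mol, margin 1.1 kcal/mol. That count is mostly of cycloadditions, though, and a whole class of any kind can lie outside its margin. Within the class, over 389 counted steps, the correction has its median at +4.1 kcal/mol; +3.7 kcal/mol to +4.6 kcal/mol holds four of five; the step told here stands inside that range. To estimate the reaction energy with zero-point energy of a further step of this class, add 4.1 kcal/mol to its electronic reaction energy and allow 0.5 kcal/mol, that range's farthest reach from its median; both margins are on the correction between the two kinds of energy, neither on the level's own error. On this step the coarser rule gives -38.7 kcal/mol against -39.3 kcal/mol computed: 0.6 kcal/mol apart, inside the coarser rule's margin of 1.1 kcal/mol. With the class known, -43.2 kcal/mol plus 4.1 kcal/mol comes to -39.1 kcal/mol, which leaves 0.2 kcal/mol to the computed -39.3 kcal/mol, inside the class's margin of 0.5 kcal/mol; on this step the class's rule is the closer of the two.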